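`COC(=O)Cc1cnc[c:1]([N:4]=[N+:9]=[N-:3])[n:5]1`

On the six-membered ring, C1 carries the azide group through N4, and its neighbour N5 is a ring nitrogen. The carbon on the far side of N5 carries the methylene arm of the ester group. The reaction as drawn is `COC(=O)Cc1cnc[c:1]([N:4]=[N+:9]=[N-:3])[n:5]1>>COC(=O)Cc1cnc[c:1]2[n:4][n:9][n:3][n:5]12`.

As drawn, from left to right, this step is an azide-tetrazole ring closure.

The new bond is N5-N3, and it closes a ring. The product carries a five-membered ring fused to the six-membered one.

How high should the climb be? The forecaster pictured the lone pair of N5 attacking N3 while the azide bends. It reasoned that the second ring nitrogen would deactivate N5 and raise the barrier somewhat. The forecaster assumed that the lowest reactant would have the azide pointing away from N5, and that this would add to the barrier.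

And where should the closure end? The forecaster mistakenly assumed that the electron-poor ring would stabilise the fused product, when electron withdrawal in fact shifts the balance towards the open azide, and reasoned that this supposed stabilisation would offset what the azide would give up. It concluded that the fused product would lie below the azide.

The setting, unless another is named: electronic energy, ωB97M-V/def2-TZVP//B3LYP-D3(BJ)/def2-SVP, the gas phase, with a barrier measured from the reactant at its lowest located minimum.

The closure has a barrier that comes to 21.3 kcal/mol in electronic energy above the reactant at its lowest located minimum at ωB97M-V/def2-TZVP//B3LYP-D3(BJ)/def2-SVP in the gas phase. The blind forecast of 26.0 kcal/mol for the barrier in electronic energy above the reactant at its lowest located minimum at ωB97M-V/def2-TZVP//B3LYP-D3(BJ)/def2-SVP in the gas phase lies 4.7 kcal/mol over the calculated value.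

What happens to that climb in other kinds of energy? Zero-point energy brings a barrier that comes to 20.8 kcal/mol in electronic energy with zero-point energy above the reactant at its lowest located minimum at ωB97M-V/def2-TZVP//B3LYP-D3(BJ)/def2-SVP in the gas phase. The enthalpy comes next, with a barrier that comes to 20.2 kcal/mol in enthalpy above the reactant at its lowest located minimum at ωB97M-V/def2-TZVP//B3LYP-D3(BJ)/def2-SVP in the gas phase.

The free energy of activation is the difference in free energy between the saddle point and the starting reactant, the quantity that enters a rate constant. The harmonic treatment yields a barrier that comes to 20.8 kcal/mol in free energy (harmonic, 1 atm) above the reactant at its lowest located minimum at ωB97M-V/def2-TZVP//B3LYP-D3(BJ)/def2-SVP in the gas phase. The treatment of the low modes gives a barrier that comes to 21.1 kcal/mol in free energy (low modes after Grimme, 1 atm) above the reactant at its lowest located minimum at ωB97M-V/def2-TZVP//B3LYP-D3(BJ)/def2-SVP in the gas phase. A change of standard state gives a barrier that comes to 20.8 kcal/mol in free energy (harmonic, 1 M) above the reactant at its lowest located minimum at ωB97M-V/def2-TZVP//B3LYP-D3(BJ)/def2-SVP in the gas phase and a barrier that comes to 21.1 kcal/mol in free energy (low modes after Grimme, 1 M) above the reactant at its lowest located minimum at ωB97M-V/def2-TZVP//B3LYP-D3(BJ)/def2-SVP in the gas phase.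

Does the method move the number on unchanged geometries? With the saddle point and the minima on both sides kept as optimised at B3LYP-D3(BJ)/def2-SVP, the barrier in electronic energy above the reactant at its lowest located minimum in the gas phase comes to 21.6 kcal/mol at B3LYP-D3(BJ)/def2-SVP, 18.5 kcal/mol at B3LYP-D3(BJ)/6-31G(d), 24.6 kcal/mol at M06-2X/def2-TZVP, 21.7 kcal/mol at PBE0-D3(BJ)/def2-SVP and 21.3 kcal/mol at ωB97M-V/def2-TZVP. Taken one by one, set against B3LYP-D3(BJ)/def2-SVP, B3LYP-D3(BJ)/6-31G(d)//B3LYP-D3(BJ)/def2-SVP lowers the barrier, counted from the reactant at its lowest located minimum, by 3.1 kcal/mol; both barriers are in electronic energy in the gas phase. In the next comparison, set against B3LYP-D3(BJ)/def2-SVP, M06-2X/def2-TZVP//B3LYP-D3(BJ)/def2-SVP raises the barrier, counted from the reactant at its lowest located minimum, by 3.0 kcal/mol; both barriers are in electronic energy in the gas phase. For the third, set against B3LYP-D3(BJ)/def2-SVP, PBE0-D3(BJ)/def2-SVP//B3LYP-D3(BJ)/def2-SVP moves the barrier, counted from the reactant at its lowest located minimum, by 0.1 kcal/mol: the two values count as about the same; both barriers are in electronic energy in the gas phase.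

What does a surrounding continuum do? In the first case, going from the gas phase to the SMD (solvation model based on density) continuum model of acetonitrile at B3LYP-D3(BJ)/def2-SVP, in electronic energy, lowers the barrier, counted from the reactant at its lowest located minimum, by 2.0 kcal/mol. In the second, going from the gas phase to the SMD (solvation model based on density) continuum model of toluene at B3LYP-D3(BJ)/def2-SVP, in electronic energy, lowers the barrier, counted from the reactant at its lowest located minimum, by 1.3 kcal/mol. In the third, going from the gas phase to a conductor-like polarizable continuum model of toluene at B3LYP-D3(BJ)/def2-SVP, in electronic energy, moves the barrier, counted from the reactant at its lowest located minimum, by 0.5 kcal/mol: the two values count as about the same.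

Where does the step lead? The path has a reaction energy of -3.0 kcal/mol in electronic energy between the minima at the two ends of the path at ωB97M-V/def2-TZVP//B3LYP-D3(BJ)/def2-SVP in the gas phase. The step shows a reaction energy of -4.5 kcal/mol in electronic energy between the reactant and the product, each at its lowest located minimum at ωB97M-V/def2-TZVP//B3LYP-D3(BJ)/def2-SVP in the gas phase. The path also shows a reaction energy of 2.2 kcal/mol in electronic energy between the minima at the two ends of the path at B3LYP-D3(BJ)/def2-SVP in the gas phase. For the product, the blind forecast of -3.0 kcal/mol for the reaction energy in electronic energy between the reactant and the product, each at its lowest located minimum at ωB97M-V/def2-TZVP//B3LYP-D3(BJ)/def2-SVP in the gas phase lies 1.5 kcal/mol over the calculated value and counts as a hit.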